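What stays the same in both reactions: the diene `CS/[CH:2]=[CH:7]/[CH:1]=[CH2:5]`, with its methylsulfanyl group on C2 and its methylene end at C5, and the way it meets the aldehyde. Drawn for the 3-fluorophenyl member, the reaction is `CS/[CH:2]=[CH:7]/[CH:1]=[CH2:5].Fc1cccc([CH:6]=[O:9])c1>>CS[C@@H:2]1[CH:7]=[CH:1][CH2:5][C@H:6](c2cccc(F)c2)[O:9]1`. Two bonds form, C5-C6 and C2-O9, so a ring of six atoms closes through C2, C7, C1, C5, C6 and O9. Reading the drawn product, C1-C7 rises to a double bond, C5-C1 drops to a single bond, C7-C2 drops to a single bond and C6-O9 drops to a single bond. All of that is common to the pair.

What differs is the aryl group on C6, the aldehyde carbon. One partner is `Fc1cccc([CH:6]=[O:9])c1`, the other `Clc1ccccc1[CH:6]=[O:9]`. C6 gains a bond in this step, so the change sits directly on a reacting atom. The halogen stands on the aryl ring: chlorine ortho to the ring carbon attached to C6, fluorine meta to it.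

Open questions for these notes. How high is the barrier in each member? What happens at C5-C6, the bond on the substituted atom, and then at C2-O9? Where does each step end?

The convention for the energies: unless the sentence names something else, read every energy as electronic energy at ωB97M-V/def2-TZVP on geometries from B3LYP-D3(BJ)/def2-SVP in the gas phase and every barrier as measured from the separated molecules. Now the barrier, as the calculation has it: from the 2-chlorophenyl member to the 3-fluorophenyl member the barrier in electronic energy above the separated molecules at ωB97M-V/def2-TZVP//B3LYP-D3(BJ)/def2-SVP in the gas phase goes up by 2.2 kcal/mol, from 17.4 kcal/mol to 19.6 kcal/mol.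

Next, the transition states. In both members the reacting atoms form a ring of six atoms there, endo. A note on terms: by bond order is meant the Wiberg bond order in the IAO basis, by charge the IAO charge, at B3LYP-D3(BJ)/def2-SVP. The group stands on C6. The opening question is about C5-C6, then C2-O9: how do these two bonds compare in each member? For the chlorine case, C5-C6 is further along than C2-O9 at the transition state of the 2-chlorophenyl member. Turning to the fluorine case, C5-C6 is further along than C2-O9 at the transition state of the 3-fluorophenyl member. Placed along the path, the transition state is central in both members. Setting the two saddle points side by side, the two members are about the same in the share of its change in bond order that C5-C6 has made, the share of its change in bond order that C2-O9 has made, the charge on C5, the charge on C2, the charge on C6 and the charge on O9, all at the transition state.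

Where does each step end? Once the ring has closed, in the calculation the reaction energy in electronic energy between the separate, relaxed molecules of the two sides at ωB97M-V/def2-TZVP//B3LYP-D3(BJ)/def2-SVP in the gas phase for the 2-chlorophenyl member, -26.9 kcal/mol, is lower than that for the 3-fluorophenyl member, -25.0 kcal/mol.

One last look at the pair of barriers, from the geometry step: the barrier in electronic energy above the separated molecules at B3LYP-D3(BJ)/def2-SVP in the gas phase for the 2-chlorophenyl member, 12.7 kcal/mol, is lower than that for the 3-fluorophenyl member, 15.1 kcal/mol.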